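Two molecules stand on the left of the arrow, and the groups on and next to their reacting atoms can be read straight off the drawing: `CC(=O)[C:9]#[N+:6][O-:2].C/[N:4]=[CH:8]/CC(F)(F)F>>CC(=O)[C:9]1=[N:6][O:2][C@@H:8](CC(F)(F)F)[N:4]1C`.

As drawn, from left to right, this step is a 1,3-dipolar cycloaddition of a nitrile oxide to an imine.

What sits at the reacting end of the nitrile oxide `CC(=O)[C:9]#[N+:6][O-:2]`? Its reacting part is the chain of three atoms C9, N6 and O2. C9 is joined to N6 by a triple bond and bears an acetyl group, so a carbonyl carbon is the direct neighbour of C9. N6 carries a formal positive charge. O2 is bonded to N6, carries a formal negative charge and ends the chain.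

What sits on the imine `C/[N:4]=[CH:8]/CC(F)(F)F`? N4 and C8 share the double bond. N4 bears a methyl group. C8 bears one hydrogen and a methylene group, and that methylene group carries the trifluoromethyl group.

Which atoms pair up? The two ends of the chain meet the two ends of the double bond, so two bonds form: C9-N4 and O2-C8. At the saddle point, the reacting atoms C9, N6, O2, C8 and N4 form a ring of five atoms.

Which of the bonds already present change as drawn? C9-N6 drops to a double bond, and N4-C8 drops to a single bond. N6-O2 is drawn as a single line on both sides of the arrow.

What is new in the product `CC(=O)[C:9]1=[N:6][O:2][C@@H:8](CC(F)(F)F)[N:4]1C`? The two new bonds close a five-membered ring, and the formal charges are gone. C9 now bears N4 beside its acetyl group. N4 has three single bonds, to C9, C8 and its methyl group. C8 bears O2, N4, its hydrogen and the methylene group, and is drawn as a stereocentre.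

Both barriers count from the separated molecules, at B3LYP-D3(BJ)/def2-SVP, with geometries and harmonic frequencies of that level, as ideal gases at 298.15 K and 1 atm each; in this class two molecules meet at the saddle point. The Gibbs free energy of activation is the electronic barrier plus the changes in zero-point energy and thermal enthalpy, plus the entropy term, which is minus the temperature times the change in entropy. 4.2 kcal/mol in electronic energy, 18.4 kcal/mol in free energy: a correction of +14.2 kcal/mol. Two molecules become one unit at the saddle point, so free motion turns into vibration: the entropy term alone comes to +13.6 kcal/mol. Over 57 counted reactions of the class: a median of +13.4 kcal/mol, +11.7 kcal/mol to +14.5 kcal/mol for four in five; here it lies inside that range. Among these reactions a correction of +13.4 kcal/mol brought the electronic barrier to the one in free energy, within a margin of 1.7 kcal/mol, in at least four cases in five. Here: 4.2 kcal/mol plus 13.4 kcal/mol makes 17.6 kcal/mol, against 18.4 kcal/mol computed: 0.8 kcal/mol apart, inside the margin.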